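`COC[C:5](=[O:3])[SiH2:2]C`

The question asks how high the barrier of the step below stands at three levels of theory, and how far the values lie apart.

In the reactant, C5 is a carbonyl carbon: it carries the double-bonded O3, a methoxymethyl group and the silicon atom Si2. Si2 in turn bears a methyl group and two hydrogens. The step as drawn is `COC[C:5](=[O:3])[SiH2:2]C>>COC[C:5][O:3][SiH2:2]C`. The step drawn here, read from left to right, is a 1,2-shift of silicon from carbon to oxygen in an acylsilane. Si2-O3 forms, Si2-C5 breaks, and C5-O3 drops to a single bond. The silicon, with its methyl group and two hydrogens, is then bonded to O3, and C5 is left with two neighbours: the methylene carbon of the methoxymethyl group and O3.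

The saddle point of this step and the minima on both sides were optimised at B3LYP-D3(BJ)/def2-SVP; the other two levels are single points on those structures. What barrier does each level give for this saddle point? What reaction energy does each give? How far does each single-point barrier stand from the value at the level of the geometry?

Now to the energies: the setting, unless another is named: electronic energy, B3LYP-D3(BJ)/def2-SVP, the gas phase, with a barrier measured from the reactant at its lowest located minimum. The optimised structures come with a 39.5 kcal/mol barrier in electronic energy above the reactant at its lowest located minimum at B3LYP-D3(BJ)/def2-SVP in the gas phase. The first single point gives a 34.3 kcal/mol barrier in electronic energy above the reactant at its lowest located minimum at PBE0-D3(BJ)/def2-TZVP//B3LYP-D3(BJ)/def2-SVP in the gas phase. The second single point gives a 38.9 kcal/mol barrier in electronic energy above the reactant at its lowest located minimum at ωB97X-D/6-311+G(d,p)//B3LYP-D3(BJ)/def2-SVP in the gas phase.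

The reaction energies come in the same order. The optimised minima give a reaction energy of 34.4 kcal/mol in electronic energy between the reactant and the product, each at its lowest located minimum at B3LYP-D3(BJ)/def2-SVP in the gas phase. The first single point gives a reaction energy of 32.1 kcal/mol in electronic energy between the reactant and the product, each at its lowest located minimum at PBE0-D3(BJ)/def2-TZVP//B3LYP-D3(BJ)/def2-SVP in the gas phase. The second single point gives a reaction energy of 33.7 kcal/mol in electronic energy between the reactant and the product, each at its lowest located minimum at ωB97X-D/6-311+G(d,p)//B3LYP-D3(BJ)/def2-SVP in the gas phase.

That leaves the distance of each single-point barrier from the level of the geometry. For the first single point, going from B3LYP-D3(BJ)/def2-SVP to PBE0-D3(BJ)/def2-TZVP//B3LYP-D3(BJ)/def2-SVP, in electronic energy in the gas phase, lowers the barrier, counted from the reactant at its lowest located minimum, by 5.2 kcal/mol. For the second, going from B3LYP-D3(BJ)/def2-SVP to ωB97X-D/6-311+G(d,p)//B3LYP-D3(BJ)/def2-SVP, in electronic energy in the gas phase, moves the barrier, counted from the reactant at its lowest located minimum, by 0.6 kcal/mol: the two values count as about the same.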